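`C[C:8](=[CH2:6])[C:7](Cl)=[CH2:1].FC[CH:5]=[O:9]`

One swap separates these two reactions: the group on C7 is chlorine in the chloro member and a methoxy group in the methoxy member. Everything else is identical. Chloro as drawn: `C[C:8](=[CH2:6])[C:7](Cl)=[CH2:1].FC[CH:5]=[O:9]>>C[C:8]1=[C:7](Cl)[CH2:1][C@H:5](CF)[O:9][CH2:6]1`. Methoxy as drawn: `CO[C:7]([C:8](C)=[CH2:6])=[CH2:1].FC[CH:5]=[O:9]>>CO[C:7]1=[C:8](C)[CH2:6][O:9][C@H:5](CF)[CH2:1]1`.

Reading the labels: two bonds form, C1-C5 and C6-O9, and the product ring holds six atoms, C1, C7, C8, C6, O9 and C5. C7-C8 rises to a double bond, while C1-C7, C8-C6 and C5-O9 each drop to a single bond.

Where does the group sit? No new bond ends at C7, but C7 is bonded directly to C1, the carbon that takes the new bond to C5. C6, the carbon that takes the new bond to O9, is two bonds away from C7, through C8.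

What does the swap do to the barrier? At the transition state, how far has each new bond come in each member, and how do the bond beside the group and the bond at the other end compare?

Energies now. Energies are given in electronic energy at ωB97M-V/def2-TZVP//B3LYP-D3(BJ)/def2-SVP in the gas phase and a barrier is counted from the separated molecules, unless something else is named. The members are compared by their exo transition states, and the endo ones are left out. For the swap itself, from the methoxy member to the chloro member the barrier in electronic energy above the separated molecules at ωB97M-V/def2-TZVP//B3LYP-D3(BJ)/def2-SVP in the gas phase goes up by 2.4 kcal/mol, from 20.4 kcal/mol to 22.8 kcal/mol. A second level for the same pair: the barrier in electronic energy above the separated molecules at B3LYP-D3(BJ)/def2-SVP in the gas phase for the methoxy member, 13.8 kcal/mol, is lower than that for the chloro member, 16.2 kcal/mol.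

On to the transition states, with one convention noted for later: the bond orders are of Wiberg's kind, in the IAO basis and the charges are IAO charges, at B3LYP-D3(BJ)/def2-SVP. The group stands on C7, beside C1. The bond to ask about is C1-C5. Here the share of its change in bond order that C1-C5 has made at the transition state of the chloro member, 48%, is smaller than that at the transition state of the methoxy member, 59%. Then the bond at the other end of the diene: the share of its change in bond order that C6-O9 has made at the transition state of the methoxy member, 23%, is smaller than that at the transition state of the chloro member, 31%. Inside each member, at the transition state of the methoxy member, C6-O9 is less advanced than C1-C5, and at the transition state of the chloro member, C6-O9 is less advanced than C1-C5. As for the place on the path, the transition state of the methoxy member is central, while the transition state of the chloro member is early.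

Charges next, starting beside the group: the charge on C1 at the transition state of the methoxy member, -0.34 e, is more negative than that at the transition state of the chloro member, -0.30 e. At the other diene end, the charge on C6 at the transition state of the chloro member, -0.14 e, is more positive than that at the transition state of the methoxy member, -0.17 e. At the carbonyl, the charge on O9 at the transition state of the methoxy member, -0.53 e, is more negative than that at the transition state of the chloro member, -0.46 e, and the charge on C5 at the transition state of the methoxy member, 0.17 e, and that at the transition state of the chloro member, 0.15 e, are about the same.

The step ends at the ring, `CC1=C(Cl)C[C@H](CF)OC1` for the chloro member and `COC1=C(C)CO[C@H](CF)C1` for the methoxy member. For those two end points, the reaction energy in electronic energy between the separate, relaxed molecules of the two sides at ωB97M-V/def2-TZVP//B3LYP-D3(BJ)/def2-SVP in the gas phase for the chloro member, -32.4 kcal/mol, is lower than that for the methoxy member, -26.9 kcal/mol.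

Does the progress of C1-C5 at the transition state go along with the barrier here?

In this pair the lower barrier in electronic energy above the separated molecules at ωB97M-V/def2-TZVP//B3LYP-D3(BJ)/def2-SVP in the gas phase goes with the larger share of its change in bond order that C1-C5 has made at the transition state.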